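Notes to self on one saddle point and its several barriers. Groups first, in `C[C:2]1=[N+:9]([O-:3])CCC1.C[N:5]=[CH2:8]>>C[C@@:2]12CCC[N:9]1[O:3][CH2:8][N:5]2C`: C2 carries a methyl group and sits in the ring, bonded to N9, which holds O3 and the positive formal charge, while O3 has the negative one. In the other partner N5 carries a methyl group and C8 is a bare methylene end. The step drawn here, read from left to right, is a 1,3-dipolar cycloaddition of a nitrone to an imine. Two bonds form, C2-N5 and O3-C8, and a new ring closes through C2, N5, C8, O3 and N9. C2-N9 drops to a single bond. N5-C8 drops to a single bond.

What I need to pin down: how high is the barrier, from which starting point is it counted, and how far does the number move with the method and the medium?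

For everything below, energies are given in electronic energy at ωB97M-V/def2-TZVP//B3LYP-D3(BJ)/def2-SVP in the gas phase, unless something else is named, and a barrier is counted from the separated molecules. On that convention the step has a barrier of 14.5 kcal/mol in electronic energy above the separated molecules at ωB97M-V/def2-TZVP//B3LYP-D3(BJ)/def2-SVP in the gas phase.

The two partners also form a complex, and that minimum is a starting point of its own. From there the calculation finds a barrier of 22.1 kcal/mol in electronic energy above the complex of the two partners at ωB97M-V/def2-TZVP//B3LYP-D3(BJ)/def2-SVP in the gas phase. How far apart do the two zeros lie with the functional used for the geometries? Counted from the complex of the two partners the barrier in electronic energy at B3LYP-D3(BJ)/def2-SVP in the gas phase is 10.1 kcal/mol higher than counted from the separated molecules. The depth of the complex is no sharp number here: in a double-zeta basis close partners borrow each other's basis functions, and that lowers both the complex and the transition state by a few kcal/mol against the separated molecules.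

Next question: what happens when the structures stay put and only the energy evaluation changes? Keeping the structures of the saddle point and of the minima on both sides as B3LYP-D3(BJ)/def2-SVP gave them, the barrier in electronic energy above the separated molecules in the gas phase is 12.1 kcal/mol at B3LYP-D3(BJ)/def2-SVP, 20.6 kcal/mol at B3LYP/6-31G(d), 13.6 kcal/mol at M06-2X/6-311+G(d,p) and 14.5 kcal/mol at ωB97M-V/def2-TZVP. Each of these can also be read as a shift against the geometry's own level. In electronic energy in the gas phase, the change from B3LYP-D3(BJ)/def2-SVP to B3LYP/6-31G(d)//B3LYP-D3(BJ)/def2-SVP raises the barrier, counted from the separated molecules, by 8.5 kcal/mol. Likewise, in electronic energy in the gas phase, the change from B3LYP-D3(BJ)/def2-SVP to M06-2X/6-311+G(d,p)//B3LYP-D3(BJ)/def2-SVP raises the barrier, counted from the separated molecules, by 1.5 kcal/mol.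

Then the surrounding medium. Going from the gas phase to a conductor-like polarizable continuum model of acetonitrile at B3LYP-D3(BJ)/def2-SVP, in electronic energy, raises the barrier, counted from the separated molecules, by 4.3 kcal/mol, and going from the gas phase to the SMD (solvation model based on density) continuum model of acetonitrile at B3LYP-D3(BJ)/def2-SVP, in electronic energy, raises the barrier, counted from the separated molecules, by 3.1 kcal/mol. For the other solvent, going from the gas phase to a conductor-like polarizable continuum model of toluene at B3LYP-D3(BJ)/def2-SVP, in electronic energy, raises the barrier, counted from the separated molecules, by 2.2 kcal/mol, and going from the gas phase to the SMD (solvation model based on density) continuum model of toluene at B3LYP-D3(BJ)/def2-SVP, in electronic energy, raises the barrier, counted from the separated molecules, by 1.8 kcal/mol.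

Where does the step lead? It ends at the product `C[N:5]1[CH2:8][O:3][N:9]2CCC[C@@:2]12C`, with C2 bonded to both N5 and N9 and still carrying its methyl group. The step has a reaction energy in electronic energy between the minima at the two ends of the path at B3LYP-D3(BJ)/def2-SVP in the gas phase that comes to -7.9 kcal/mol. The same step shows a reaction energy in electronic energy between the minima at the two ends of the path at ωB97M-V/def2-TZVP//B3LYP-D3(BJ)/def2-SVP in the gas phase that comes to -14.7 kcal/mol. The transition state computed for this step is the exo one; the endo one lies lower in energy.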